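`c1c[n:6][c:3]([N:4]=[N+:8]=[N-:7])cc1C1CCCC1`

Which bonds have to be made and broken between N6, N7, N8, N4 and C3 in this reaction: `c1c[n:6][c:3]([N:4]=[N+:8]=[N-:7])cc1C1CCCC1>>c1c[n:6]2[n:7][n:8][n:4][c:3]2cc1C1CCCC1`?

The step drawn here, read from left to right, is an azide-tetrazole ring closure.

What stands on the left? A pyridine ring carries the azide group on C3, the ring carbon next to the ring nitrogen N6. The chain runs from C3 through N4 and N8 to the terminal N7, with a formal plus charge on N8 and a formal minus charge on N7.

What stands on the right? The product, drawn with no formal charges, is a fused system. A five-membered ring of four nitrogens and one carbon shares one edge with the six-membered ring of the former pyridine.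

Which bonds are new, and which are gone? N6-N7 is the new bond, and it closes the ring by joining the end of the chain to the ring nitrogen. No bond is gone. C3-N4, drawn single on the left, gains double-bond character.

What sits at the reacting atoms? N6 has two neighbours on the left and three on the right; N7 has one on the left and two on the right. The cyclopentyl group stands on the ring carbon opposite N6, with one ring carbon between it and C3.

The comparison is of electronic energies in the gas phase; one set of geometries, optimised at B3LYP-D3(BJ)/def2-SVP, serves both levels; by reaction energy is meant the difference between the reactant and the product, each at its lowest located minimum. From B3LYP/def2-SVP to B3LYP-D3(BJ)/def2-SVP this step's reaction energy goes from 1.9 kcal/mol to 0.9 kcal/mol; that is a shift of -1.0 kcal/mol. Over 401 counted steps of this class, the shift has a median of -0.8 kcal/mol, eight of ten from -1.2 kcal/mol to -0.3 kcal/mol; this step, one of those counted, lies inside that span. For a further step of this class, take 0.8 kcal/mol off the value at B3LYP/def2-SVP, and the result estimates that step's reaction energy at B3LYP-D3(BJ)/def2-SVP, with a margin of 0.5 kcal/mol, that span's farthest reach from its median; what the margin covers is the shift's spread among the counted steps, not the error of either level. This step by the rule: 1.9 kcal/mol less 0.8 kcal/mol comes to 1.1 kcal/mol; the calculation at B3LYP-D3(BJ)/def2-SVP has 0.9 kcal/mol; the two values lie 0.2 kcal/mol apart, inside the margin. B3LYP-D3(BJ)/def2-SVP puts this step's reaction energy too high: on the same geometries ωB97M-V/def2-TZVP gives -4.9 kcal/mol. In electronic energy the step is therefore downhill, not uphill.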